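Student: a paper quotes one barrier for this hydrogen transfer, so how far does that number depend on the level named beside it?

Tutor: Let us begin with the molecules themselves, `CC(C)[CH2:1][OH:2]` and `[NH:5]=[C:7]=O`. In the alcohol, C1 carries the hydrogen H1, the hydroxyl oxygen O2 and an isopropyl group, and O2 carries H2. In the other molecule, C7 sits between an oxygen atom and N5, with a double bond to each, and N5 holds one hydrogen of its own. The whole change is `CC(C)[CH2:1][OH:2].O=[C:7]=[NH:5]>>CC(C)[CH:1]=[O:2].O=[CH:7][NH2:5]`.

Read the products against the reactants. C1-H1 breaks and O2-H2 breaks, and the alcohol is left as the aldehyde `CC(C)[CH:1]=[O:2]`, in which C1-O2 rises to a double bond. The two hydrogens arrive at the other molecule: C7-H1 forms and N5-H2 forms, while N5-C7 drops to a single bond, which gives `[NH2:5][CH:7]=O`. At the saddle point the reacting atoms form a ring of six atoms: C1, H1, C7, N5, H2 and O2.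

Two questions are open. How high is the barrier for moving both hydrogens in this ring? And what do other levels give when they are applied to the same optimised structures? Before any energy, the convention: the level is B3LYP-D3(BJ)/def2-SVP in the gas phase and the energies are given in electronic energy, unless something else is named; a barrier is counted from the separated molecules.

With that settled, the saddle point comes with a barrier of 25.7 kcal/mol in electronic energy above the separated molecules at B3LYP-D3(BJ)/def2-SVP in the gas phase. For the two sides, the calculation finds a reaction energy of -3.2 kcal/mol in electronic energy between the separate, relaxed molecules of the two sides at B3LYP-D3(BJ)/def2-SVP in the gas phase.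

The other levels are single points on the structures just described. Take the one that shares its basis set with the geometry's own level. It gives a barrier of 30.2 kcal/mol in electronic energy above the separated molecules at B3LYP/def2-SVP//B3LYP-D3(BJ)/def2-SVP in the gas phase, and in electronic energy in the gas phase, the change from B3LYP-D3(BJ)/def2-SVP to B3LYP/def2-SVP//B3LYP-D3(BJ)/def2-SVP raises the barrier, counted from the separated molecules, by 4.5 kcal/mol. Its value for the two sides is a reaction energy of -3.5 kcal/mol in electronic energy between the separate, relaxed molecules of the two sides at B3LYP/def2-SVP//B3LYP-D3(BJ)/def2-SVP in the gas phase.

Then comes the remaining level, with another basis set as well. Here the computed result is a barrier of 36.9 kcal/mol in electronic energy above the separated molecules at ωB97M-V/def2-TZVP//B3LYP-D3(BJ)/def2-SVP in the gas phase, along with a reaction energy of -1.2 kcal/mol in electronic energy between the separate, relaxed molecules of the two sides at ωB97M-V/def2-TZVP//B3LYP-D3(BJ)/def2-SVP in the gas phase. As for the shift against the geometry's own level, in electronic energy in the gas phase, the change from B3LYP-D3(BJ)/def2-SVP to ωB97M-V/def2-TZVP//B3LYP-D3(BJ)/def2-SVP raises the barrier, counted from the separated molecules, by 11.3 kcal/mol.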